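Take the step as drawn, and look at the groups on and next to its reacting atoms: `CC[C:6](=[CH2:4])[O:5][B:2](C)C.[CH2:7]=[O:8]>>CC[C:6]([CH2:4][CH2:7][O:8][B:2](C)C)=[O:5]`.

As drawn, from left to right, this step is an aldol addition of a boron enolate to an aldehyde over a ring of six in which boron passes from the enolate's oxygen to the aldehyde's.

What stands on the left? You have two molecules there. In the enolate, C6 carries an ethyl group and is joined by a double bond to C4, a methylene end with two hydrogens. The oxygen O5 links C6 to the boron B2, and two methyl groups sit on that boron. The partner is formaldehyde, the smallest aldehyde: C7 carries two hydrogens, with no carbon group on it, and it is joined by a double bond to O8.

And on the right? You have one molecule, a ketone, with O5 as its carbonyl oxygen on C6. A chain of two methylene carbons, C4 and then C7, runs from C6 to O8, and O8 is bonded to B2.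

Which bonds are new? C4-C7 forms, between the methylene end of the enolate and the carbon of the aldehyde. B2-O8 forms as well, between the boron and the oxygen of the aldehyde. Which bond is gone? O5-B2 breaks. Now look at the double bonds of the drawing. C6-O5 rises to a double bond, C4-C6 drops to a single bond, and O8-C7 drops to a single bond.

Both reaction energies are taken between the separate, relaxed molecules of the two sides, the reactant side's energy being taken off the product side's; throughout this class two molecules become one; the geometries, the harmonic frequencies and the energies all come from one level, B3LYP-D3(BJ)/def2-SVP in the gas phase.

In electronic energy the reaction energy is -37.4 kcal/mol, with zero-point energy -32.9 kcal/mol: this step's correction comes to +4.5 kcal/mol.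

The correction is a change in zero-point energy, the energy that every vibration keeps even at absolute zero: two molecules end as one, so free motion has turned into further vibrations, and the product side holds more zero-point energy.

Taking every class together, over 22,029 computed steps in which two molecules become one, none larger than 28 non-hydrogen atoms, the median correction is +4.5 kcal/mol, four in five from +3.4 kcal/mol to +5.6 kcal/mol; where no class is known, add 4.5 kcal/mol to the electronic reaction energy and keep a margin of 1.1 kcal/mol. That count is mostly of cycloadditions, though, and a whole class of any kind can lie outside its margin.

The 54 steps counted for this class have their median correction at +4.2 kcal/mol, and four in five of the corrections lie between +3.5 kcal/mol and +4.8 kcal/mol; the step told here stands inside that range.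

The reaction energy with zero-point energy of a further step of this class is estimated by its electronic reaction energy plus 4.2 kcal/mol, the margin being 0.7 kcal/mol (how far that range reaches from its median); the two margins come from how far the corrections scatter; the error of the level itself is in neither.

For this step the coarser estimate, -32.9 kcal/mol, meets the computed value to the tenth.

Worked with the class's median, -37.4 kcal/mol plus 4.2 kcal/mol comes to -33.2 kcal/mol, 0.3 kcal/mol from the computed -32.9 kcal/mol, inside the class's margin of 0.7 kcal/mol; of the two the rule by the count of molecules lands nearer.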